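`FC(F)/[CH:3]=[CH:8]/[CH:9]=[CH:2]/CCC[CH:4]=[CH2:7]`

A: C3 carries a difluoromethyl group. C2 carries a three-carbon tether that ends at C4, and C4 is double-bonded to C7, a methylene end. C8 and C9 carry only hydrogen. Here is the step: `FC(F)/[CH:3]=[CH:8]/[CH:9]=[CH:2]/CCC[CH:4]=[CH2:7]>>FC(F)[C@@H:3]1[CH2:7][C@@H:4]2CCC[C@@H:2]2[CH:9]=[CH:8]1`.

B: Which bonds change?

A: C2-C4 and C3-C7 form. C9-C8 rises to a double bond, while C2-C9, C8-C3 and C4-C7 drop to single bonds. The product holds a six-membered ring fused to a five-membered ring.

A: As drawn, from left to right, this step is an intramolecular Diels-Alder reaction.

B: What would one expect from the structures alone?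

A: The forecaster reasoned that the difluoromethyl group would draw some electron density from the diene. It reasoned that this would pair poorly with an unactivated terminal alkene. The forecaster expected the tether to do the driving. It thought the short tether would have to twist the extended diene into a folded shape. The forecaster concluded that this cost would come on top of an otherwise ordinary barrier.

B: And the overall energy change?

A: The forecaster reasoned that turning two pi bonds into two sigma bonds would run downhill. It expected part of that gain to be lost to the new five-membered ring and the cis-fused junction.

B: Now the calculation. How high is the climb?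

A: Energies are given in electronic energy at ωB97M-V/def2-TZVP//B3LYP-D3(BJ)/def2-SVP in the gas phase and a barrier is counted from the reactant at its lowest located minimum, unless something else is named. The step then has a barrier of 26.7 kcal/mol in electronic energy above the reactant at its lowest located minimum at ωB97M-V/def2-TZVP//B3LYP-D3(BJ)/def2-SVP in the gas phase. The blind forecast of 27.0 kcal/mol for the barrier in electronic energy above the reactant at its lowest located minimum at ωB97M-V/def2-TZVP//B3LYP-D3(BJ)/def2-SVP in the gas phase was 0.3 kcal/mol too high, which counts as a hit.

B: That is bare electronic energy. What comes with zero-point energy?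

A: Next comes a barrier of 27.6 kcal/mol in electronic energy with zero-point energy above the reactant at its lowest located minimum at ωB97M-V/def2-TZVP//B3LYP-D3(BJ)/def2-SVP in the gas phase.

B: Enthalpy?

A: That kind of energy gives a barrier of 26.2 kcal/mol in enthalpy above the reactant at its lowest located minimum at ωB97M-V/def2-TZVP//B3LYP-D3(BJ)/def2-SVP in the gas phase.

B: And what is the free energy of activation?

A: It is the gap between the saddle point and the reactant that enters the rate constant of the step. The harmonic treatment yields a barrier of 31.1 kcal/mol in free energy (harmonic, 1 atm) above the reactant at its lowest located minimum at ωB97M-V/def2-TZVP//B3LYP-D3(BJ)/def2-SVP in the gas phase.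

B: The low modes and the standard state?

A: With both changed, the step has a barrier of 29.9 kcal/mol in free energy (low modes after Grimme, 1 M) above the reactant at its lowest located minimum at ωB97M-V/def2-TZVP//B3LYP-D3(BJ)/def2-SVP in the gas phase.

B: What do other levels say on the same geometries?

A: The barrier in electronic energy above the reactant at its lowest located minimum in the gas phase, always with the saddle point and the minima on both sides as optimised at B3LYP-D3(BJ)/def2-SVP, comes to 21.2 kcal/mol at B3LYP-D3(BJ)/def2-SVP, 28.4 kcal/mol at B3LYP/6-31G(d), 26.5 kcal/mol at M06-2X/def2-TZVP, 28.1 kcal/mol at ωB97X-D/def2-TZVP and 26.7 kcal/mol at ωB97M-V/def2-TZVP.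

B: What about a solvent?

A: For acetonitrile, at B3LYP-D3(BJ)/def2-SVP, in electronic energy, the SMD (solvation model based on density) continuum model of acetonitrile in place of the gas phase moves the barrier, counted from the reactant at its lowest located minimum, by 0.4 kcal/mol: the two values count as about the same. For toluene, at B3LYP-D3(BJ)/def2-SVP, in electronic energy, the SMD (solvation model based on density) continuum model of toluene in place of the gas phase moves the barrier, counted from the reactant at its lowest located minimum, by 0.5 kcal/mol: the two values count as about the same.

B: Where does the step lead?

A: The step shows a reaction energy that comes to -42.0 kcal/mol in electronic energy between the minima at the two ends of the path at ωB97M-V/def2-TZVP//B3LYP-D3(BJ)/def2-SVP in the gas phase. The calculation adds a reaction energy that comes to -39.4 kcal/mol in electronic energy between the reactant and the product, each at its lowest located minimum at ωB97M-V/def2-TZVP//B3LYP-D3(BJ)/def2-SVP in the gas phase. The blind forecast of -38.0 kcal/mol for the reaction energy in electronic energy between the reactant and the product, each at its lowest located minimum at ωB97M-V/def2-TZVP//B3LYP-D3(BJ)/def2-SVP in the gas phase was 1.4 kcal/mol too high, which counts as a hit.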